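I start with what is drawn. In `C/[N:6]=[N+:9](/C)[O-:1]` a methyl group sits on N6 and another on N9. N9 also carries O1, with a formal plus charge on N9 and a formal minus charge on O1. In `C[CH:8]=[CH2:3]` a methyl group sits on C8, and C3 is the methylene end. Two bonds form: N6-C8 and O1-C3. So the methyl-bearing carbon joins N6, and the methylene end joins O1. The product `C[N:6]1[N:9](C)[O:1][CH2:3][C@@H:8]1C` is a five-membered ring of N6, N9, O1, C3 and C8. N6-N9 drops to a single bond. C8-C3 drops to a single bond. The saddle point is exo, and its reacting atoms form a ring of five atoms.

How high is this one step? Which kind of energy do I quote? From which zero do I count? I take these in turn.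

My convention: barriers are counted from the separated molecules; unless something else is named they are given in electronic energy, in the gas phase, at ωB97M-V/def2-TZVP//B3LYP-D3(BJ)/def2-SVP. I begin with the bare electronic energy, where the saddle point carries a 30.6 kcal/mol barrier in electronic energy above the separated molecules at ωB97M-V/def2-TZVP//B3LYP-D3(BJ)/def2-SVP in the gas phase.

Zero-point energy is my next stop, and there I write down a 32.5 kcal/mol barrier in electronic energy with zero-point energy above the separated molecules at ωB97M-V/def2-TZVP//B3LYP-D3(BJ)/def2-SVP in the gas phase.

For enthalpy the calculation gives a 31.4 kcal/mol barrier in enthalpy above the separated molecules at ωB97M-V/def2-TZVP//B3LYP-D3(BJ)/def2-SVP in the gas phase.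

The free energy of activation is the difference in free energy between the saddle point and the starting point of the count, the quantity that enters the rate of the step.

The harmonic treatment comes to a 45.6 kcal/mol barrier in free energy (harmonic, 1 atm) above the separated molecules at ωB97M-V/def2-TZVP//B3LYP-D3(BJ)/def2-SVP in the gas phase.

With the low modes treated after Grimme, I have a 45.6 kcal/mol barrier in free energy (low modes after Grimme, 1 atm) above the separated molecules at ωB97M-V/def2-TZVP//B3LYP-D3(BJ)/def2-SVP in the gas phase.

I switch the standard state next. The harmonic treatment now stands at a 43.7 kcal/mol barrier in free energy (harmonic, 1 M) above the separated molecules at ωB97M-V/def2-TZVP//B3LYP-D3(BJ)/def2-SVP in the gas phase.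

The Grimme treatment stands at a 43.7 kcal/mol barrier in free energy (low modes after Grimme, 1 M) above the separated molecules at ωB97M-V/def2-TZVP//B3LYP-D3(BJ)/def2-SVP in the gas phase.

That is the kind of energy done. Now the zero. My second starting point comes with a 34.1 kcal/mol barrier in electronic energy above the complex of the two partners at ωB97M-V/def2-TZVP//B3LYP-D3(BJ)/def2-SVP in the gas phase.

In harmonic free energy the same saddle point carries a 38.9 kcal/mol barrier in free energy (harmonic, 1 atm) above the complex of the two partners at ωB97M-V/def2-TZVP//B3LYP-D3(BJ)/def2-SVP in the gas phase.

One question remains. How far apart do the two zeros lie?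

Counted from the complex of the two partners the barrier in electronic energy at B3LYP-D3(BJ)/def2-SVP in the gas phase is 5.0 kcal/mol higher than counted from the separated molecules. The depth of the complex is no sharp number here: in a double-zeta basis close partners borrow each other's basis functions, and that lowers both the complex and the transition state by a few kcal/mol against the separated molecules.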